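What happens to each atom in this step, and how much does its barrier depend on the calculation behind it?

Look at the groups on the reacting atoms in this reaction: `[CH:8]#[N+:5][O-:7].CC(C)(C)C(=O)[CH:2]=[CH2:1]>>CC(C)(C)C(=O)[C@H:2]1[O:7][N:5]=[CH:8][CH2:1]1`.

The step drawn here, read from left to right, is a 1,3-dipolar cycloaddition of a nitrile oxide to an alkene.

One partner, `[CH:8]#[N+:5][O-:7]`, is a chain of three heavy atoms, and its sole substituent is the hydrogen on C8. C8 is joined to N5 by a triple bond. N5 carries a positive formal charge, and O7, singly bonded to N5, carries a negative one.

The other partner, `CC(C)(C)C(=O)[CH:2]=[CH2:1]`, has its carbon-carbon double bond between C1 and C2. C1 is a methylene end with two hydrogens. C2 bears one hydrogen and a carbonyl carbon, and that carbonyl carbon bears a tert-butyl group, whose quaternary carbon stands two bonds from C2.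

Now the bonds. Two bonds form in this step: C8-C1 joins one end of the three-atom chain to the methylene end, and O7-C2 joins the oxygen end of the chain to the carbon that carries the carbonyl group. C8-N5 drops from a triple to a double bond, and C1-C2 drops to a single bond. Nothing is drawn as leaving, and every atom of both partners ends up in one molecule.

What is new in `CC(C)(C)C(=O)[C@H:2]1[O:7][N:5]=[CH:8][CH2:1]1` is a five-membered ring holding O7, N5, C8, C1 and C2. The formal charges on N5 and O7 are gone. C8 keeps its hydrogen and now bears C1 as well. C2 is a stereocentre as drawn, with O7, C1, a hydrogen and the tert-butyl ketone group on it.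

Electronic energies in the gas phase, barriers from the separated molecules; both levels on geometries from B3LYP-D3(BJ)/def2-SVP.

From M06-2X/def2-TZVP to ωB97M-V/def2-TZVP this step's barrier goes from 11.9 kcal/mol to 10.1 kcal/mol: by -1.8 kcal/mol.

Eight of ten of the 1,453 steps of its class computed alike show a move between -3.7 kcal/mol and -2.2 kcal/mol, with a median of -3.1 kcal/mol: this step lies over the upper end of that span.

Add the class's median to a barrier at M06-2X/def2-TZVP: in eight of ten or more of these steps the sum lay within 0.9 kcal/mol of the barrier at ωB97M-V/def2-TZVP; on a next step of the class allow for as much.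

For this step the sum did not come within the allowance: 8.8 kcal/mol, 1.3 kcal/mol from its barrier at ωB97M-V/def2-TZVP.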